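First, the structures alone: `C[C@H:2]1[CH:4]=[C:8](CC#N)[CH2:7][S:5]1(=O)=O>>C/[CH:2]=[CH:4]/[C:8](CC#N)=[CH2:7].O=[S:5]=O`. The forecaster thought at once of a ring that would shed sulfur dioxide in a single event. The step drawn here, read from left to right, is a cheletropic loss of sulfur dioxide from a 3-sulfolene to a diene.

Read from the drawing, the left side is one molecule and the right side is two. The ring of `C[C@H:2]1[CH:4]=[C:8](CC#N)[CH2:7][S:5]1(=O)=O` has five members. Those members are S5, C2, C4, C8 and C7. Sulfur S5 carries two oxygens and is bonded to C2 and to C7. C2 bears a methyl group and one hydrogen, and it is a stereocentre as drawn. C7 is a methylene carbon. The ring double bond joins C4 and C8, and C8 also carries the cyanomethyl group. On the right stand `[CH2:7]=[C:8](/[CH:4]=[CH:2]/C)CC#N` and `O=[S:5]=O`. C2-S5 and C7-S5 break, so sulfur leaves the carbon frame with both its oxygens. C2-C4 rises to a double bond, C8-C7 rises to a double bond, and C4-C8 drops to a single bond. The new double bond at C2 is drawn trans, and the cyanomethyl group ends on an inner carbon of the diene. The drawing gives neither an energy nor a distance at the top of the path, and those are the matters for a forecast.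

From these structures the forecaster reasoned that the two bonds to sulfur would break in one transition state. It thought both bonds polar, with C2 and C7 as saturated carbons on a strongly withdrawing sulfonyl group. Breaking them while the diene forms should carry a real energetic price, and that price would be the barrier. The cyanomethyl group on C8 was thought to perturb the forming diene only mildly. The forecaster reasoned that the methyl group would stabilize incipient radical or cationic character at C2. It expected C2-S5 to be the more advanced of the two bonds for that reason, and it expected C2-S5 to stretch to the longer distance. C7-S5 would stay the shorter bond at its unsubstituted methylene carbon. The forecaster guessed a figure for the barrier and a length for each of the two bonds. The forecaster concluded that both bonds would be partway to dissociation with the diene partly formed, and that the transition state should be central on the path.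

What height does the step have in the calculation? What follows is electronic energy at ωB97X-D/def2-TZVP on geometries from B3LYP-D3(BJ)/def2-SVP in the gas phase wherever nothing else is named, with each barrier counted from the reactant at its lowest located minimum. Keeping the structures of the saddle point and of the minima on both sides as B3LYP-D3(BJ)/def2-SVP gave them, the barrier in electronic energy above the reactant at its lowest located minimum in the gas phase is 19.3 kcal/mol at B3LYP-D3(BJ)/def2-SVP, 21.4 kcal/mol at B3LYP/6-31G(d), 21.8 kcal/mol at B3LYP-D3(BJ)/6-31G(d), 32.7 kcal/mol at ωB97M-V/def2-TZVP and 32.3 kcal/mol at ωB97X-D/def2-TZVP. The blind forecast of 34.0 kcal/mol for the barrier in electronic energy above the reactant at its lowest located minimum at ωB97X-D/def2-TZVP//B3LYP-D3(BJ)/def2-SVP in the gas phase came out 1.7 kcal/mol too high, which counts as a hit.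

A change of medium comes next. Going from the gas phase to a conductor-like polarizable continuum model of toluene at B3LYP-D3(BJ)/def2-SVP, in electronic energy, moves the barrier, counted from the reactant at its lowest located minimum, by 0.6 kcal/mol, which counts as about the same. Alongside it, going from the gas phase to the SMD (solvation model based on density) continuum model of toluene at B3LYP-D3(BJ)/def2-SVP, in electronic energy, moves the barrier, counted from the reactant at its lowest located minimum, by 0.5 kcal/mol, which counts as about the same.

The account now turns to the two sides of the equation, the ring against the diene and sulfur dioxide. The balance of the step is a reaction energy of 15.6 kcal/mol in electronic energy between the separate, relaxed molecules of the two sides at ωB97X-D/def2-TZVP//B3LYP-D3(BJ)/def2-SVP in the gas phase.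

The geometry is the next question, taken one bond at a time. At the carbon that bears the methyl group, the optimised structure has C2-S5 measuring 1.86 Å at the reactant end of the path. Next comes C2-S5 measuring 2.46 Å at the transition state. The forecast of 2.45 Å for C2-S5 came out 0.01 Å too short, which counts as a hit.

At the methylene carbon, the optimised structure has C7-S5 measuring 1.84 Å at the reactant end of the path. The path then reaches C7-S5 measuring 2.14 Å at the transition state. The forecast of 2.30 Å for C7-S5 came out 0.16 Å too long. Set side by side, C2-S5 at the transition state, 2.46 Å, is longer than C7-S5, 2.14 Å.

The bonding itself comes next. By bond order is meant the Wiberg bond order in the IAO basis, by charge the IAO charge, at B3LYP-D3(BJ)/def2-SVP. The two bonds to sulfur stand at C2-S5 with a bond order of 0.27 at the transition state and C7-S5 with a bond order of 0.44. For the carbon frame, the calculation has C2-C4 with a bond order of 1.39, C8-C7 with a bond order of 1.29 and C4-C8 with a bond order of 1.48.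

How far has each bond to sulfur come? C2-S5 has made 62% of its change in bond order, and C7-S5 has made 43% of its change in bond order. C2-S5 is further along than C7-S5 at the transition state. The path has a single stage.

What remains is the step as a whole. The two breaking bonds have made 53% of their change in bond order on average at the transition state. The blind forecast that the transition state would be central holds: the saddle point is central.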